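The step `C[C:1]1=[C:7](c2ccc(F)cc2)[CH2:4][CH:6]=[CH:10][CH2:9]1>>C[c:1]1[c:7](-c2ccc(F)cc2)[cH:4][cH:6][cH:10][cH:9]1.[H][H]` makes one new bond, H4-H9, and breaks two, H4-C4 and C9-H9. Everything else in it is a change of bond order inside the ring. The reactant is a cyclohexadiene: a six-membered ring of C1, C7, C4, C6, C10 and C9, in that sequence, with double bonds at C7-C1 and C10-C6. C4 and C9 are the two ring methylene carbons, and each of them separates the two double bonds from one another. H4 is one of the two hydrogens on C4, and H9 is one of the two on C9. Counting along the ring in either direction, C4 and C9 stand three bonds apart, so H4-H9 joins hydrogens that come from two different carbons. Each of C4 and C9 keeps its other hydrogen and becomes a carbon of the arene ring. In the ring, C4-C7, C4-C6, C1-C9 and C9-C10 gain double-bond character, while C7-C1 and C10-C6 drop from double bonds to ring bonds of the arene ring. The electron count balances: four electrons from the two double bonds and four from H4-C4 and C9-H9 make eight, and these end as six in the arene ring and two in H4-H9. The methyl group stays on C1 and the para-fluorophenyl group stays on C7, so the two substituents stand on neighbouring carbons of the arene ring, and the product is a biaryl. The reaction turns a ring with two separate double bonds into an arene ring and sets free one molecule of dihydrogen. Every bond named here belongs to the same step, and one transition state connects the diene with the two products.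

Energies are electronic, at B3LYP-D3(BJ)/def2-SVP; the barrier is counted from the minimum at the reactant end of the path; each number in a solvent rests on single points at the gas-phase geometries and is set against the gas phase; 0.5 kcal/mol or less counts as about the same. In the calculation the step has a barrier of 45.3 kcal/mol in the gas phase. With the conductor-like model, acetonitrile lowers the barrier by 0.4 kcal/mol; toluene lowers it by 0.2 kcal/mol: both count as about the same as in the gas phase. With SMD, acetonitrile lowers the barrier by 0.2 kcal/mol; toluene raises it by 0.1 kcal/mol: both count as about the same as in the gas phase. Which of the two continuum models is used, the conductor-like one or SMD, moves the barrier by no more than 0.5 kcal/mol for either solvent. Charges are IAO charges. The named atoms are C1, C4, C6, C7, C9 and C10 of the ring and the hydrogens H4 and H9; at them H4-H9 forms, H4-C4 and C9-H9 break, C4-C7, C4-C6, C1-C9 and C9-C10 gain double-bond character, and C7-C1 and C10-C6 drop from double bonds to ring bonds of the arene ring. At the transition state the named atoms bear 0.35 e less charge, signs aside, than at the reactant end of the path. In every 100 steps computed alike whose named atoms bear over 0.10 e less charge, signs aside, at the transition state, acetonitrile in the conductor-like model lowers the barrier in 31, raises it in 34 and leaves it about the same in 35: this step belongs to the 35 with about the same barrier; in SMD acetonitrile leaves this step's barrier about the same.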